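How high is the barrier of the step `Fc1c(F)c(F)c([N:6]=[N+:8]=[N-:1])c(F)c1F.CCN(C)[C:9]#[N:2]>>CCN(C)[c:9]1[n:6](-c2c(F)c(F)c(F)c(F)c2F)[n:8][n:1][n:2]1` in two kinds of calculation, where does it stand among its like, and what does that say for a next step of its class?

A pentafluorophenyl ring sits on N6 of the azide `[N-:1]=[N+:8]=[N:6]c1c(F)c(F)c(F)c(F)c1F`, whose chain runs from N6 through the formally positive N8 to the formally negative N1. Five fluorine atoms fill every position of that six-membered ring except the carbon bonded to N6, so two of them stand on the carbons next to it. In the cyanamide `CCN(C)[C:9]#[N:2]`, C9 is triple-bonded to N2 and carries an amino nitrogen with one ethyl and one methyl group; N2 carries nothing beyond C9.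

The step drawn here, read from left to right, is a 1,3-dipolar cycloaddition of an organic azide to a cyano group.

Two bonds form: N6-C9 links the aryl-bearing end of the azide to the cyano carbon, and N1-N2 links the terminal end of the azide to the cyano nitrogen. The product `CCN(C)[c:9]1[n:2][n:1][n:8][n:6]1-c1c(F)c(F)c(F)c(F)c1F` has a new five-membered ring of four nitrogen atoms and one carbon, a tetrazole, in which N6-N8, N8-N1 and C9-N2 are now ring bonds beside the two new ones. N6 now bears the aryl ring, N8 and C9; C9 bears the amino nitrogen, N6 and N2. N1 and N2 have no substituent, each standing between two ring neighbours.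

Electronic energies in the gas phase, barriers from the separated molecules; both levels on geometries from B3LYP-D3(BJ)/def2-SVP. The barrier of this step: 19.4 kcal/mol at B3LYP-D3(BJ)/def2-SVP; 24.9 kcal/mol at ωB97M-V/def2-TZVP; the move, +5.5 kcal/mol. In its class, 31 steps computed alike, the same change comes to +5.5 kcal/mol in the median and to between +4.8 kcal/mol and +8.6 kcal/mol in eight of ten: this step lies inside that span. The ωB97M-V/def2-TZVP barrier of a next step computed alike is estimated from its B3LYP-D3(BJ)/def2-SVP barrier by adding the class's median, and 3.1 kcal/mol is the allowance: it held in eight of ten or more of these steps. Before anything is added, this step's two barriers stand 5.5 kcal/mol apart; adding the median gives 24.9 kcal/mol and leaves 0.0 kcal/mol: within the allowance. This step belongs to the 31 steps counted.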